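Start with the ring of atoms in which the bonds change, and read it off the reaction as drawn: `COc1ccc([N:1]=[N+:7]=[N-:2])cc1.C/[CH:4]=[CH:3]/C=O>>COc1ccc([N:1]2[N:7]=[N:2][C@@H:4](C)[C@@H:3]2C=O)cc1`. As drawn, from left to right, this step is a 1,3-dipolar cycloaddition of an azide to an alkene.

What do you have on the left? Two molecules. One is `COc1ccc([N:1]=[N+:7]=[N-:2])cc1`, a benzene ring with a methoxy group and, opposite it on the ring, an azide chain of three nitrogens. N1 is the nitrogen on the aryl carbon, N7 the middle one with the formal positive charge, and N2 the end one with the formal negative charge. The other is `C/[CH:4]=[CH:3]/C=O`, an aldehyde whose trans double bond runs between C3 and C4. C3 carries the aldehyde group, and C4 carries the methyl group.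

And on the right? One molecule, `COc1ccc([N:1]2[N:7]=[N:2][C@@H:4](C)[C@@H:3]2C=O)cc1`, with a five-membered ring of N1, N7, N2, C4 and C3 and no formal charges. Which bonds are new? N1-C3 forms, and N2-C4 forms. Which end meets which? The nitrogen with the aryl group bonds to the carbon with the aldehyde group, and the end nitrogen bonds to the carbon with the methyl group. What is gone? The double bonds of C3-C4 and N1-N7: each drops to a single bond. C3 and C4 are both stereocentres in the product, each drawn with a defined configuration.

Both reaction energies are differences between the separate, relaxed molecules of the two sides, product side less reactant side; in this class two molecules become one; the geometries, the harmonic frequencies and the energies all come from one level, B3LYP-D3(BJ)/def2-SVP in the gas phase. For this step the calculation gives a reaction energy of -22.7 kcal/mol in electronic energy and of -19.0 kcal/mol with zero-point energy: its correction is +3.7 kcal/mol. Every vibration keeps some energy even at absolute zero, its zero-point energy; where two molecules join, part of their translation and rotation turns into new vibrations, which add to the product side's zero-point energy. Taking every class together, over 22,029 computed steps in which two molecules become one, none larger than 28 non-hydrogen atoms, +4.5 kcal/mol is the median correction, and from +3.4 kcal/mol to +5.6 kcal/mol lie four in five; for a similar step of a class not counted here: add 4.5 kcal/mol to its electronic reaction energy; margin 1.1 kcal/mol. That count is mostly of cycloadditions, though, and a whole class of any kind can lie outside its margin. The 636 steps counted for this class have their median correction at +4.0 kcal/mol, and four in five of the corrections lie between +3.6 kcal/mol and +4.5 kcal/mol; the step told here stands inside that range. With the class known, add 4.0 kcal/mol to a further step's electronic reaction energy to get the one with zero-point energy, with a margin of 0.5 kcal/mol (how far that range reaches from its median); what the margin covers is the correction's spread, not the error of a reaction energy. This step by the coarser rule: -18.2 kcal/mol, against -19.0 kcal/mol from the calculation, a gap of 0.8 kcal/mol, inside that rule's margin of 1.1 kcal/mol. With the class's median instead, -22.7 kcal/mol plus 4.0 kcal/mol makes -18.7 kcal/mol, 0.3 kcal/mol away from the computed -19.0 kcal/mol, inside the class's margin of 0.5 kcal/mol; the nearer estimate is the class's.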